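Which groups sit on or next to the reacting atoms of `c1ccc(CS[C:1]([O:7][CH2:8][CH:9]=[CH2:2])=[S:6])cc1>>c1ccc(CS[C:1](=[O:7])[S:6][CH2:2][CH:9]=[CH2:8])cc1`? The step drawn here, read from left to right, is a concerted [3,3] rearrangement of an O-allylic thiono compound to the S-allylic thiolo compound.

In `[CH2:2]=[CH:9][CH2:8][O:7][C:1](=[S:6])SCc1ccccc1`, C1 is bonded to three heteroatoms: S6 by a double bond, O7 by a single bond, and a second sulfur atom that carries a benzyl group. O7 bears the allyl chain, with the methylene carbon C8 on oxygen, the methine carbon C9 in the middle, and the terminal methylene carbon C2 joined to C9 by a double bond.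

Which bonds change? S6-C2 forms, joining sulfur to the terminal carbon of the chain, and O7-C8 breaks. C1-O7 rises to a double bond, S6-C1 drops to a single bond, C8-C9 rises to a double bond, and C9-C2 drops to a single bond.

What is new in the product? In `[CH2:8]=[CH:9][CH2:2][S:6][C:1](=[O:7])SCc1ccccc1`, C1 bears a carbonyl oxygen and two sulfur atoms, and the allyl chain is bound to S6 through C2, with C8 as its new terminal methylene carbon.

Geometries from B3LYP-D3(BJ)/def2-SVP; on them electronic energies in the gas phase, barriers from the reactant at its lowest located minimum. At M06-2X/def2-TZVP this step's barrier is 28.4 kcal/mol, at ωB97M-V/def2-TZVP 27.8 kcal/mol: a move by -0.6 kcal/mol. The class's own record, 201 steps computed alike: a median move of -1.1 kcal/mol, eight of ten from -1.5 kcal/mol to -0.6 kcal/mol: this step lies at the upper edge of that span. With the median of the class added, the barrier at M06-2X/def2-TZVP met the one at ωB97M-V/def2-TZVP within 0.5 kcal/mol in eight of ten or more of the counted steps; the same sum and allowance serve for a next step computed alike. This step's own barriers, 28.4 kcal/mol at M06-2X/def2-TZVP and 27.8 kcal/mol at ωB97M-V/def2-TZVP, differ by 0.6 kcal/mol; once the median is added the distance is 0.5 kcal/mol (the sum: 27.3 kcal/mol): within the allowance. The 201 steps counted include this step.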